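Notes to self, groups at the reacting atoms first. In `C[C:8](=[O:1])[CH:6]=[C:3]=[O:9]`, C8 carries a methyl group and the oxygen O1, and it is joined through C6, which bears one hydrogen, to C3, the end carbon of the ketene unit with its oxygen O9. In `COCC[C:2](C)=[O:4]`, the carbonyl carbon C2 carries a methyl group and a methoxyethyl chain, and its oxygen is O4. The product side is one molecule, `COCC[C@:2]1(C)[O:1][C:8](C)=[CH:6][C:3](=[O:9])[O:4]1`.

As drawn, from left to right, this step is a [4+2] cycloaddition of an alpha-oxoketene with a carbonyl compound to a 1,3-dioxin-4-one.

Two bonds are new on the product side: O1-C2 forms, and C3-O4 forms. No bond is gone outright, but four change as drawn. C2-O4 drops to a single bond, O1-C8 drops to a single bond, C6-C3 drops to a single bond, and C8-C6 rises to a double bond. The product's ring has six atoms, two of them oxygens. C2 now bears O1, O4, the methyl group and the methoxyethyl chain, four different substituents, and it is drawn as a stereocentre with one configuration. C3 is now the carbonyl carbon of a cyclic ester, bonded to C6, O4 and O9.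

Reaction energies are differences between the separate, relaxed molecules of the two sides; the geometries come from B3LYP-D3(BJ)/def2-SVP and stay the same at both levels; electronic energies in the gas phase are used throughout.

At B3LYP/def2-SVP this step's reaction energy is -24.2 kcal/mol; at B3LYP-D3(BJ)/def2-SVP it is -30.6 kcal/mol: a shift of -6.4 kcal/mol.

For this class (473 counted steps), the shift has its median at -6.1 kcal/mol; -7.6 kcal/mol to -4.3 kcal/mol holds eight of ten; this step is among those counted and lies inside that span.

With a further step of this class in hand, take 6.1 kcal/mol off the value at B3LYP/def2-SVP, and the result estimates its reaction energy at B3LYP-D3(BJ)/def2-SVP; the margin is 1.8 kcal/mol (how far the span above reaches from its median); that margin is on the change of level alone.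

For this step the rule yields -24.2 kcal/mol less 6.1 kcal/mol, that is -30.3 kcal/mol, against -30.6 kcal/mol at B3LYP-D3(BJ)/def2-SVP; 0.3 kcal/mol apart, inside the margin.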